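The forecaster could see the drawn structures, the list of bonds that change, and the method and medium of the calculation. It could see no energy, no length and no bond order. The reactant is `CC(=O)N(N)CO`, written with labels as `C[C:3](=O)[N:9](N)[CH2:7][OH:1]`. In it N9 carries three groups: the acetyl carbon C3, an amino group, and the methylene carbon C7, which bears the hydroxyl oxygen O1. The products are `[CH2:7]=[N:9]N` and `C[C:3](=O)[OH:1]`. Setting the two sides next to each other gives the bookkeeping. C3-O1 forms. N9-C3 breaks. C7-O1 breaks. C7-N9 rises to a double bond. The four atoms C3, N9, C7 and O1 make up a ring of four at the saddle point. The hydrogen drawn on O1 in the reactant is drawn on O1 in the acid as well.

The forecaster reasoned that a ring of four atoms would force O1 to meet C3 at a poor angle. It also thought that the amide stabilisation of the acetyl group would have to be given up as C3 turned tetrahedral. Both points should make the barrier high. Against this, the forecaster argued that the lone pair of N9 would push toward C7 as O1 left, and that the amino group on N9 would add to that push. The forecaster held that the short tether would keep O1 close to C3. From this balance it guessed a barrier above that of a simple addition but below that of a forbidden shift in a pure hydrocarbon. For the geometry, the forecaster expected both partial bonds to O1 to be long. The new C3-O1 contact should be the shorter of the two, since the forecaster thought that donation from N9 would advance the cleavage of C7-O1. The forecaster judged bond making and bond breaking to be balanced, and it guessed a central transition state.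

The geometry comes before the energies. At the saddle point the calculation gives lengths of 1.75 Å for C3-O1 and 1.73 Å for N9-C3 and 1.98 Å for C7-O1 at the transition state. For the electronic description, charges are IAO charges and bond orders are Wiberg bond orders in the IAO basis, at B3LYP-D3(BJ)/def2-SVP on the data set's geometries. In these terms the calculation gives C3-O1 with a bond order of 0.53 at the transition state and N9-C3 with a bond order of 0.58. Beside them stand C7-O1 with a bond order of 0.38 and C7-N9 with a bond order of 1.47. On how far each bond has come: C3-O1 has made 49% of its change in bond order, and N9-C3 has made 50% of its change in bond order. For the two bonds at C3, at the transition state, N9-C3 and C3-O1 are about equally far along. For the bond between methylene carbon and oxygen, C7-O1 has made 61% of its change in bond order at the transition state. Over the whole set, on average the three forming and breaking bonds stand at 53% of their change in bond order, and the calculation gives a synchronicity of 0.93 at the transition state. The charges found are a charge of 0.48 e on C3 at the transition state and a charge of -0.59 e on O1.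

Now the energies, with their convention stated once: what follows is electronic energy at B3LYP-D3/TZVP in the gas phase wherever nothing else is named, with each barrier counted from the reactant as the data set optimised it on its own. The energies are the RGD1 data set's own, at B3LYP-D3/TZVP; the set assigned the saddle point to this reaction with a trained classifier and reports no path followed from it at a DFT level; bond orders and charges are ours, at B3LYP-D3(BJ)/def2-SVP on the data set's geometries. For the forward direction the calculation gives a barrier of 57.3 kcal/mol in electronic energy at B3LYP-D3/TZVP in the gas phase (above the reactant as the data set optimised it on its own). Between the two sides it gives a reaction energy of 15.2 kcal/mol in electronic energy at B3LYP-D3/TZVP in the gas phase (between the molecules of the two sides, each as the data set optimised it on its own). For the back reaction it gives a reverse barrier of 42.1 kcal/mol in electronic energy at B3LYP-D3/TZVP in the gas phase (above the separate products, each as the data set optimised it on its own).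

The verdicts are taken item by item. On the height of the barrier: the blind forecast of 39.0 kcal/mol for the barrier in electronic energy at B3LYP-D3/TZVP in the gas phase (above the reactant as the data set optimised it on its own) came out 18.3 kcal/mol too low. On the forming bond: the blind forecast of 1.95 Å for C3-O1 at the transition state came out 0.20 Å too long. On the breaking bond to O1: the forecast of 2.05 Å for C7-O1 came out 0.07 Å too long, which counts as a hit. On the position of the saddle point: the blind forecast that the transition state would be central holds: the transition state is central.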